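The question asks how far along its path the saddle point of this step lies, and where that position stands among the steps of its class.

On the left of `COC(=O)[C@@:4]12C[C@H](C(=O)C(F)(F)F)[C@@H:8]([CH:9]=[CH:1]1)[O:6][C:2]2=O>>COC(=O)[C:4]1=[CH:1][CH:9]=[CH:8][C@@H](C(=O)C(F)(F)F)C1.O=[C:2]=[O:6]`, C4 carries a methyl ester group, and its other three neighbours are C1, C2 and a methylene carbon. C8 carries one hydrogen, and its other three neighbours are C9, O6 and a ring carbon that bears a trifluoroacetyl group. That ring carbon is bonded to the methylene carbon, and this pair forms one of three two-atom bridges between C4 and C8. The second bridge is the pair C1 and C9, joined by a carbon-carbon double bond, with one hydrogen on each atom. The third bridge is the pair C2 and O6, in which C2 is a carbonyl carbon bonded to O6. Any two of the bridges close a six-membered ring. The ester group therefore sits directly on C4, and the trifluoroacetyl group sits on the carbon next to C8.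

The step drawn here, read from left to right, is a retro-Diels-Alder loss of carbon dioxide from the bicyclic adduct of a 2-pyrone and an alkene.

Two bonds break: C4-C2 and C8-O6. Each of them ties the bridge of C2 and O6 to the rest of the molecule, and that bridge leaves as `O=[C:2]=[O:6]`. In this small molecule O6-C2 rises to a double bond, beside the carbonyl bond that C2 already has. In the ring left behind, C4-C1 rises to a double bond, C9-C8 rises to a double bond, and C1-C9 drops to a single bond. The drawn product `COC(=O)[C:4]1=[CH:1][CH:9]=[CH:8][C@@H](C(=O)C(F)(F)F)C1` is a six-membered carbon ring with its two double bonds joined through C1-C9. The methyl ester group stays on C4, which is now a doubly bonded ring carbon. The trifluoroacetyl group stays on its saturated ring carbon, now bonded to the doubly bonded C8, and the methylene carbon still links that carbon to C4. The drawing shows no new bond between atoms that were apart in the reactant. The bonds to watch along the path are C4-C2 and C8-O6.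

At B3LYP-D3(BJ)/def2-SVP in the gas phase: electronic energies, counted from the minimum at the reactant end of the path; a bond's progress is the share made of its change in Wiberg bond order between the path's two ends. The barrier comes to 29.4 kcal/mol, the reaction energy to -16.7 kcal/mol. The saddle point has C4-C2 at 1.84 Å (bond order 0.54) and C8-O6 at 2.11 Å (bond order 0.30). The 246 steps of its class, computed alike, have a median of 54% for how far the two breaking bonds have come at the saddle point, and eight of ten lie between 53% and 55%; here it is 54% on the mean: this step lies at that median. Halved at the median of their reaction energies, -9.5 kcal/mol, these steps show a median of 54% at the saddle points of the more downhill half and of 54% in the other half: within a point of each other: in this class the two halves do not part; this step is of the more downhill half. Over 167 classes computed alike the classes' saddle points lie at a median of 26% in the most downhill third of the classes, by their median reaction energies (-107.9 kcal/mol to -35.0 kcal/mol), of 39% in the middle third and of 51% in the third at the uphill end (-7.8 kcal/mol to +38.4 kcal/mol); this step's class, at -9.5 kcal/mol, stands in the middle third; for related steps textbooks know this direction, the more downhill the earlier the saddle point, as the Hammond postulate. Over the steps of this step's class the bond in C4-C2's place is the further along at the saddle point in 0 of every 100, the one in C8-O6's place in 100; in 0 the two are level or no call can be made; in this step C8-O6 is the further along. On a next step of this step's class allow for one point to either side of the class's median: eight of ten or more of its steps lie within that. With the geometries unchanged, a better level, ωB97M-V/def2-TZVP, gives this step a barrier of 36.6 kcal/mol and a reaction energy of -12.4 kcal/mol.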